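The methoxymethyl member: `COC[N+:6](=[CH2:4])[B-:8](F)(F)[CH2:7]/[CH:1]=[CH:3]/C>>COC[N:6]([CH2:4][C@H:3](C)[CH:1]=[CH2:7])[B:8](F)F`. The cyclopropyl member: `C/[CH:3]=[CH:1]/[CH2:7][B-:8](F)(F)[N+:6](C1CC1)=[CH2:4]>>C[C@H:3]([CH2:4][N:6](C1CC1)[B:8](F)F)[CH:1]=[CH2:7]`. As drawn, from left to right, either reaction is a transfer of the allyl group from boron to the imine carbon within the adduct of an allylborane with an imine, over a ring of six, giving an aminoborane.

The single change between the two structures is the group on N6: the methoxymethyl member carries a methylene carbon bonded to a methoxy oxygen there, and the cyclopropyl member carries a three-membered carbon ring, attached through one of its ring carbons. The remaining atoms are common to both. In each reactant, N6 bears a formal positive charge and is double-bonded to the methylene carbon C4. N6 is also singly bonded to B8, which bears a formal negative charge and two fluorines. B8 holds C7, the end of a chain in which C7 is bonded to C1, C1 is double-bonded to C3, and C3 carries a methyl group. In both reactions, the C3-C4 bond forms and the C7-B8 bond breaks, while C1-C7 rises to a double bond and both C3-C1 and N6-C4 drop to a single bond. N6 is an end of neither the forming bond nor the breaking bond; it stands next to C4 and next to B8. In each product, N6 is neutral and bonded to the varied group, to C4 and to the difluoroboryl boron B8, and C4 is bonded to C3, which carries the methyl group and a vinyl group made up of C1 and C7.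

The kind of energy and the medium stay the same throughout: electronic energy, in the gas phase; both members' barriers are counted from the reactant at its lowest located minimum; which barrier is the lower is said only for gaps over 1.0 kcal/mol; both levels use one set of geometries, optimised at B3LYP-D3(BJ)/def2-SVP. The members are compared by their boat transition states, and the chair ones are left out. The methoxymethyl member's barrier stands at 12.3 kcal/mol and the cyclopropyl member's at 14.5 kcal/mol at B3LYP/def2-SVP: the two lie 2.2 kcal/mol apart, and the methoxymethyl member has the lower barrier. For the methoxymethyl member the barrier at B3LYP-D3(BJ)/def2-SVP is 9.6 kcal/mol, for the cyclopropyl member it is 11.8 kcal/mol, a gap of 2.2 kcal/mol with the methoxymethyl member as the lower. The methoxymethyl member's barrier moves by -2.7 kcal/mol from B3LYP/def2-SVP to B3LYP-D3(BJ)/def2-SVP, the cyclopropyl member's by -2.7 kcal/mol: taken as the cyclopropyl member's barrier less the methoxymethyl member's, the gap is +2.2 kcal/mol before the change and after, the same to the tenth. Across 213 counted pairs of 158 reactions in this class, the same change of level moves a barrier by 1.5 kcal/mol in the median and a pair's gap by 0.4 kcal/mol, sizes without sign; eight of ten gaps move by 1.4 kcal/mol or less; of the 131 pairs with a called gap at B3LYP/def2-SVP the order is the same at B3LYP-D3(BJ)/def2-SVP for 116, the other way round for none and too close to call for 15; the class's count takes in this pair too. When a further pair of the class is taken up, the estimate of the gap at B3LYP-D3(BJ)/def2-SVP is the gap at B3LYP/def2-SVP, to within 1.4 kcal/mol in eight cases of ten; a barrier by itself moves by 1.5 kcal/mol in the median, at least twice as far as a gap (0.4 kcal/mol); these numbers leave aside how near either level comes to the truth. This pair's gap moves by 0.0 kcal/mol, within the allowance of 1.4 kcal/mol; and the order stands: the lower barrier is the methoxymethyl member's at B3LYP/def2-SVP and at B3LYP-D3(BJ)/def2-SVP.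

How often such an estimate holds was counted on some computed cases of the class; for further cases it may hold less often.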